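Student: Two molecules go in and two come out in this step. What changes between them, and what does that come to in numbers?

Tutor: Take the drawing as it stands: `C1CC1[NH2+:6][BH3-:8].CC(C)[N:1]=[CH2:3]>>C1CC1[NH:6][BH2:8].CC(C)[NH:1][CH3:3]`. On the left, N6 of `[BH3-:8][NH2+:6]C1CC1` bears a cyclopropyl ring and carries a formal positive charge, and B8, bonded to it, carries a formal negative charge. The other molecule, `[CH2:3]=[N:1]C(C)C`, has an isopropyl group on N1, and C3 is a terminal methylene carbon joined to N1 by a double bond. As drawn, from left to right, this step is a transfer of two hydrogens from an amine borane to an imine.

Now follow the two hydrogens, each named for the atom it starts on. H6 stands on N6 on the left and on N1 on the right: H6-N6 breaks, and H6-N1 is a new bond. H8 stands on B8 on the left and on C3 on the right: B8-H8 breaks, and H8-C3 is a new bond. N6 and B8 are neighbours, and so are N1 and C3. Two bonds form and two break, and in the same step C3-N1 drops to a single bond. On the right, `[BH2:8][NH:6]C1CC1` is drawn neutral at N6 and B8, and `[CH3:3][NH:1]C(C)C` is a secondary amine with C3 as a methyl carbon.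

A reaction energy here is the product side's energy less the reactant side's, taken between the separate, relaxed molecules of the two sides; the class is one in which two molecules become two others; a single level serves throughout, B3LYP-D3(BJ)/def2-SVP in the gas phase, for geometries and harmonic frequencies too; each species counts as an ideal gas at 1 atm, 298.15 K. This step's reaction energy is -29.7 kcal/mol in electronic energy and -28.1 kcal/mol in free energy: a correction of +1.6 kcal/mol. By itself the entropy term is +0.2 kcal/mol: no molecule is gained or lost, so little free motion is traded for vibration or back; the rest of the correction, +1.4 kcal/mol, is zero-point energy and thermal enthalpy. Class aside, over 2,071 computed steps in which two molecules become two others, none larger than 23 non-hydrogen atoms, the correction has a median of +1.9 kcal/mol, and four in five lie between +0.1 kcal/mol and +3.7 kcal/mol; without a class to go by, the estimate is the electronic reaction energy plus 1.9 kcal/mol, give or take 1.8 kcal/mol. A step run backwards has the opposite correction, though, so that estimate holds only for steps like those counted. Set apart as this class, 127 counted steps show a median correction of +1.8 kcal/mol, with +1.1 kcal/mol to +2.8 kcal/mol for four in five; this step's own correction lies inside that range. The reaction energy in free energy of a further step of this class is estimated by its electronic reaction energy plus 1.8 kcal/mol, the margin being 1.0 kcal/mol (how far that range reaches from its median); it is the correction's spread that the margin measures: how accurate the reaction energy is at this level is another matter. For this step the count of molecules alone leads to -27.8 kcal/mol, the calculation to -28.1 kcal/mol: a gap of 0.3 kcal/mol, inside the count's margin of 1.8 kcal/mol. With the class's median instead, -29.7 kcal/mol plus 1.8 kcal/mol makes -27.9 kcal/mol, 0.2 kcal/mol away from the computed -28.1 kcal/mol, inside the class's margin of 1.0 kcal/mol; of the two the class's rule lands nearer.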